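`c1ccc(Oc2cc[n:8][c:5]([N:2]=[N+:6]=[N-:4])c2)cc1`

The ring nitrogen N8 stands next to the azide-bearing carbon C5 in the step `c1ccc(Oc2cc[n:8][c:5]([N:2]=[N+:6]=[N-:4])c2)cc1>>c1ccc(Oc2cc[n:8]3[n:4][n:6][n:2][c:5]3c2)cc1`. The step drawn here, read from left to right, is an azide-tetrazole ring closure. The reactant is a pyridine with two substituents. On C5 sits the azide chain, attached through N2 and running on to N6 and the terminal atom N4; N6 carries a formal positive charge and N4 a formal negative charge. A phenoxy group sits on the ring carbon opposite N8, and one unsubstituted ring carbon lies between that position and C5. N8 has two ring neighbours and carries no substituent, while N4 has N6 as its one neighbour. The product is an isomer of the reactant and is drawn without formal charges. It is a fused bicycle: a five-membered ring of four nitrogens and one carbon shares an edge with a six-membered ring, and the phenoxy group is its one substituent. The five-membered ring consists of N8, N4, N6, N2 and C5 in that sequence, and N8 and C5 are the two atoms common to both rings. N8-N4 is the one bond that forms; it gives N8 a third neighbour and N4 a second. No bond breaks in the drawing. C5-N2, a single bond in the azide, gains double-bond character in the new ring. Each reaction energy is taken between the reactant and the product, each at its lowest located minimum; all energies are electronic energies in the gas phase; both levels are run on one set of geometries, from B3LYP-D3(BJ)/def2-SVP. For this step the calculation gives a reaction energy of 2.5 kcal/mol at B3LYP/def2-SVP and of 1.8 kcal/mol at B3LYP-D3(BJ)/def2-SVP; the shift is -0.7 kcal/mol. Within the class, over 401 counted steps, the shift has a median of -0.8 kcal/mol, eight of ten from -1.2 kcal/mol to -0.3 kcal/mol; among those counted, this step lies inside that span. For a further step in this class, the class's rule gives its reaction energy at B3LYP-D3(BJ)/def2-SVP as the one at B3LYP/def2-SVP less 0.8 kcal/mol, give or take 0.5 kcal/mol, that span's farthest reach from its median; such a margin covers the move from one level to the other and says nothing of the error left at the second. This step by the rule: 2.5 kcal/mol less 0.8 kcal/mol comes to 1.7 kcal/mol; the value computed at B3LYP-D3(BJ)/def2-SVP is 1.8 kcal/mol; 0.1 kcal/mol apart, inside the margin. This step's reaction energy is better taken from ωB97M-V/def2-TZVP, which on the same geometries gives -3.9 kcal/mol. In electronic energy the step is therefore downhill, not uphill.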